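The groups on and beside the reacting atoms can be read off the reaction as drawn: `O=C1CC[N+:9](=[CH2:1])[N-:5]1.CC[C:4]#[C:6]C>>CC[C:4]1=[C:6](C)[N:5]2C(=O)CC[N:9]2[CH2:1]1`. As drawn, from left to right, this step is a 1,3-dipolar cycloaddition of an azomethine imine to an alkyne. In the azomethine imine `[CH2:1]=[N+:9]1CCC(=O)[N-:5]1`, N5 carries the formal negative charge and N9 the formal positive one, and the two nitrogens are bonded to each other within a five-membered ring. N5 is also bonded to a carbonyl carbon. N9 is bonded to a ring methylene carbon and, by a double bond, to C1, a methylene end outside the ring. The alkyne `C[C:6]#[C:4]CC` is internal: an ethyl group sits on C4 and a methyl group on C6, and neither carbon bears hydrogen. Two bonds form, C1-C4 and N5-C6, and each joins one end of the azomethine imine to one end of the alkyne. C1-N9 drops to a single bond. The triple bond C4-C6 becomes a double bond in the product `CC[C:4]1=[C:6](C)[N:5]2C(=O)CC[N:9]2[CH2:1]1`. The new five-membered ring consists of C1, C4, C6, N5 and N9, and the drawn product holds no formal charge. The zero of every barrier is the separated molecules; the level is B3LYP-D3(BJ)/def2-SVP throughout, and the kind of energy is electronic; nothing was optimised in a solvent model: the gas-phase geometries are kept, and the energy in such a model is computed on them as they are. For this step a barrier of 6.1 kcal/mol in the gas phase stands beside one of 11.4 kcal/mol in a conductor-like polarizable continuum model of acetonitrile: the change of medium shifts the barrier by +5.3 kcal/mol. Looking at all 187 counted steps of this class, the barrier shifts by a median of +3.1 kcal/mol, in eight of ten steps by +1.7 kcal/mol to +5.7 kcal/mol; this step belongs to those counted and lies within that span. Where a further step of this class comes in, to get the barrier in the conductor-like model of acetonitrile, add 3.1 kcal/mol to the one in the gas phase; the margin on that is 2.6 kcal/mol (so far does the span reach from its median); what the margin covers is the shift's spread among the counted steps, not a model's error; more than half of the median shift is margin here (2.6 kcal/mol of 3.1 kcal/mol): the direction carries to a further step, the size much less so. Taking this step as the case, 6.1 kcal/mol plus 3.1 kcal/mol is 9.2 kcal/mol, beside 11.4 kcal/mol computed in the conductor-like model of acetonitrile; the gap, 2.2 kcal/mol, lies inside the margin; with nothing added the gap would be 5.3 kcal/mol.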